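`[CH:1]#[N+:6][CH2-:2].c1cc(C[C:5]#[CH:3])co1`

Which bonds have to be made, and which broken? Look for C1-C5 and C2-C3 in the reaction in front of you: `[CH:1]#[N+:6][CH2-:2].c1cc(C[C:5]#[CH:3])co1>>c1cc(C[C:5]2=[CH:3][CH2:2][N:6]=[CH:1]2)co1`. The step drawn here, read from left to right, is a 1,3-dipolar cycloaddition of a nitrile ylide to an alkyne. What is the ylide made of? You have a chain of three heavy atoms: C1, which bears one hydrogen, joined by a triple bond to N6, which carries the formal positive charge, and N6 joined by a single bond to C2, a methylene end with the formal negative charge. And the alkyne? C3 is its terminal carbon and bears one hydrogen, while C5 bears a methylene group that leads to a furan ring, attached at a beta carbon of that ring. Now pair the ends: C1 bonds to C5 and C2 bonds to C3, so two bonds form, and none breaks as drawn. C5-C3 drops to a double bond, and the carbon-nitrogen triple bond becomes a double bond. What is new in the product? A neutral five-membered ring of C1, N6, C2, C3 and C5, with the furan-bearing methylene group on C5. Counted from the separated molecules: electronic energies, gas phase, geometries from B3LYP-D3(BJ)/def2-SVP throughout. From B3LYP-D3(BJ)/def2-SVP to B3LYP-D3(BJ)/def2-TZVP this step's barrier goes from 6.2 kcal/mol to 7.8 kcal/mol: by +1.6 kcal/mol. Of its class 415 steps are computed alike: for them that move has a median of +1.6 kcal/mol, and eight of ten lie between +1.3 kcal/mol and +2.2 kcal/mol: this step lies inside that span. For a next step computed alike, put the B3LYP-D3(BJ)/def2-TZVP barrier at the B3LYP-D3(BJ)/def2-SVP barrier plus the class's median, allowance 0.6 kcal/mol: eight of ten or more of the steps counted came within the allowance. With nothing added this step's barriers at B3LYP-D3(BJ)/def2-SVP and at B3LYP-D3(BJ)/def2-TZVP lie 1.6 kcal/mol apart; the median puts the sum at 7.8 kcal/mol, a distance of 0.0 kcal/mol: within the allowance. The 415 steps counted include this step.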